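I begin with the drawing. Here is the cyclopentyl member: `C[C:4](=[O:6])[N:5](C)[SiH2:3]C1CCCC1>>C/[C:4]([O:6][SiH2:3]C1CCCC1)=[N:5]\C`. Si3 carries two hydrogens and a cyclopentyl ring, and it is bonded to N5. N5 also carries a methyl group and C4. C4 carries a methyl group and the double bond to O6. In the product, Si3 sits on O6, C4-O6 has dropped to a single bond and a double bond joins C4 to N5. So Si3-O6 forms and Si3-N5 breaks.

The partner is `C[C:4](=[O:6])[N:5](C)[SiH2:3]c1ccc(C)cc1`. I set the two side by side. One group differs: a 4-methylphenyl ring stands on Si3 in place of the cyclopentyl ring. That group sits directly on a reacting atom, the atom that gains one bond and loses another.

What should this change do? The forecaster pictured Si3 as five-coordinate between N5 and O6 at the transition state. It reasoned that an aryl ring would pull electron density from silicon and make it more willing to accept a fifth ligand. It thought a cyclopentyl ring would push density toward silicon and resist the added coordination. It argued that the branched ring would put its hydrogens nearer to silicon as the oxygen approached. The forecaster concluded that the 4-methylphenyl member would have the lower barrier, and it guessed a definite size for the gap.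

The setting, unless another is named: electronic energy, ωB97M-V/def2-TZVP//B3LYP-D3(BJ)/def2-SVP, the gas phase, with a barrier measured from the minimum at the reactant end of the path. The blind forecast that the 4-methylphenyl member would have the lower barrier holds: the barrier in electronic energy above the minimum at the reactant end of the path at ωB97M-V/def2-TZVP//B3LYP-D3(BJ)/def2-SVP in the gas phase for the 4-methylphenyl member, 12.1 kcal/mol, is lower than that for the cyclopentyl member, 13.2 kcal/mol. On the size of the gap, the blind forecast of 2.0 kcal/mol for the gap by which the 4-methylphenyl member would lie below the other, both barriers taken in electronic energy above the minimum at the reactant end of the path at ωB97M-V/def2-TZVP//B3LYP-D3(BJ)/def2-SVP in the gas phase, came out 0.9 kcal/mol too large, which counts as a hit. Member against member, the barrier in electronic energy above the minimum at the reactant end of the path at ωB97M-V/def2-TZVP//B3LYP-D3(BJ)/def2-SVP in the gas phase of the 4-methylphenyl member lies 1.1 kcal/mol below that of the cyclopentyl member.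

Now I look at each saddle point. The changed group stands on Si3, so I start with the bond arriving there. I take Si3-O6. The cyclopentyl member has an Si3-O6 distance of 1.94 Å at the transition state of the cyclopentyl member. The 4-methylphenyl member has an Si3-O6 distance of 1.91 Å at the transition state of the 4-methylphenyl member.

I need a convention before going on. The bond orders are of Wiberg's kind, in the IAO basis, at B3LYP-D3(BJ)/def2-SVP. Now Si3-N5, and how far each bond has come. The two members are about the same in the Si3-N5 distance, the share of its change in bond order that Si3-O6 has made and the share of its change in bond order that Si3-N5 has made, all at the transition state. On where the saddle point stands on the path, the transition state is central in both members.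

I move to the end of the step. The reaction energy in electronic energy between the minima at the two ends of the path at ωB97M-V/def2-TZVP//B3LYP-D3(BJ)/def2-SVP in the gas phase for the cyclopentyl member, 4.8 kcal/mol, and that for the 4-methylphenyl member, 3.9 kcal/mol, are about the same.

One check remains, with the method that produced the geometries. The cyclopentyl member comes to a barrier of 15.4 kcal/mol in electronic energy above the minimum at the reactant end of the path at B3LYP-D3(BJ)/def2-SVP in the gas phase for the cyclopentyl member. The 4-methylphenyl member comes to a barrier of 14.5 kcal/mol in electronic energy above the minimum at the reactant end of the path at B3LYP-D3(BJ)/def2-SVP in the gas phase for the 4-methylphenyl member.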